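`CS(=O)(=O)n1[cH:5][cH:1][cH:6][cH:8]1.COC(=O)C[CH:7]=[O:2]`

The bonds we have to make are C5-C7 and C8-O2, in the step we write up here: `CS(=O)(=O)n1[cH:5][cH:1][cH:6][cH:8]1.COC(=O)C[CH:7]=[O:2]>>COC(=O)C[C@H:7]1[C@@H:5]2N(S(C)(=O)=O)[C@@H:8]([CH:6]=[CH:1]2)[O:2]1`. Alongside them, C7-O2 drops to a single bond, C5-C1 and C6-C8 drop to single bonds, and C1-C6 rises to a double bond. On the left, C5 and C8 are the two ring carbons bonded to the nitrogen, and that nitrogen carries the methanesulfonyl group. C7 is the aldehyde carbon, O2 is its oxygen, and a methylene links C7 to the ester group. On the right, the nitrogen bridges C5 and C8. As drawn, from left to right, this step is a hetero-Diels-Alder reaction of a diene with a heterodienophile.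

At the saddle point the reacting atoms form a ring of six atoms, and this saddle point is the endo one. We have it and the minima on both sides as optimised at B3LYP-D3(BJ)/def2-SVP, and every other level on our board is a single point on those geometries. What barrier does each level give, and what reaction energy? By how much does each barrier differ from the one on the level of the geometries? The setting, unless another is named: electronic energy, B3LYP-D3(BJ)/def2-SVP, the gas phase, with a barrier measured from the separated molecules.

For the saddle point the calculation gives a barrier of 21.5 kcal/mol above the separated molecules, in electronic energy at B3LYP-D3(BJ)/def2-SVP in the gas phase. Our column of barriers continues with a barrier of 31.7 kcal/mol above the separated molecules, in electronic energy at B3LYP/def2-SVP//B3LYP-D3(BJ)/def2-SVP in the gas phase. Beneath that we write a barrier of 23.1 kcal/mol above the separated molecules, in electronic energy at ωB97X-D/def2-SVP//B3LYP-D3(BJ)/def2-SVP in the gas phase. The next entry is a barrier of 26.6 kcal/mol above the separated molecules, in electronic energy at M06-2X/def2-TZVP//B3LYP-D3(BJ)/def2-SVP in the gas phase. The column closes with a barrier of 24.2 kcal/mol above the separated molecules, in electronic energy at ωB97M-V/def2-TZVP//B3LYP-D3(BJ)/def2-SVP in the gas phase.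

Now the two ends of the path. Here the calculation starts us with a reaction energy of 8.9 kcal/mol between the separate, relaxed molecules of the two sides, in electronic energy at B3LYP-D3(BJ)/def2-SVP in the gas phase. Under it goes a reaction energy of 17.5 kcal/mol between the separate, relaxed molecules of the two sides, in electronic energy at B3LYP/def2-SVP//B3LYP-D3(BJ)/def2-SVP in the gas phase. We add a reaction energy of 5.5 kcal/mol between the separate, relaxed molecules of the two sides, in electronic energy at ωB97X-D/def2-SVP//B3LYP-D3(BJ)/def2-SVP in the gas phase. Then comes a reaction energy of 8.7 kcal/mol between the separate, relaxed molecules of the two sides, in electronic energy at M06-2X/def2-TZVP//B3LYP-D3(BJ)/def2-SVP in the gas phase. This column closes with a reaction energy of 6.0 kcal/mol between the separate, relaxed molecules of the two sides, in electronic energy at ωB97M-V/def2-TZVP//B3LYP-D3(BJ)/def2-SVP in the gas phase.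

We return to the barriers and take the differences, entry by entry, in the order of our column. To begin, in electronic energy in the gas phase, the change from B3LYP-D3(BJ)/def2-SVP to B3LYP/def2-SVP//B3LYP-D3(BJ)/def2-SVP raises the barrier, counted from the separated molecules, by 10.2 kcal/mol. Next, in electronic energy in the gas phase, the change from B3LYP-D3(BJ)/def2-SVP to ωB97X-D/def2-SVP//B3LYP-D3(BJ)/def2-SVP raises the barrier, counted from the separated molecules, by 1.6 kcal/mol. The third entry reads across the board like this: in electronic energy in the gas phase, the change from B3LYP-D3(BJ)/def2-SVP to M06-2X/def2-TZVP//B3LYP-D3(BJ)/def2-SVP raises the barrier, counted from the separated molecules, by 5.1 kcal/mol. And for our final entry, in electronic energy in the gas phase, the change from B3LYP-D3(BJ)/def2-SVP to ωB97M-V/def2-TZVP//B3LYP-D3(BJ)/def2-SVP raises the barrier, counted from the separated molecules, by 2.7 kcal/mol.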